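What happens at each reacting atom in this step, and which bonds change between them?

Read the groups at the reacting atoms off the drawing, `[H]/N=[C:2](/O/[C:4](C)=[CH:7]\O)[CH:1]=O>>[H]/N=[C:2]1/O[C:4]1(C)[CH:7](O)[CH:1]=O`: C1 is the carbon of a formyl group, and that group hangs on C2. What is called its class here: steps of two public data sets, computed anew, whose bonds form, break and change in order between the same elements and in the same pattern as this one's.

Now take the reactant, `[H]/N=[C:2](/O/[C:4](C)=[CH:7]\O)[CH:1]=O`, group by group. C2 is double-bonded to a nitrogen that bears one hydrogen, and it holds two single bonds, one to the formyl carbon C1 and one to an oxygen. That oxygen links C2 to C4. C4 bears a methyl group and is double-bonded to C7. C7 bears a hydroxyl group and one hydrogen. So the molecule is an open chain: the formyl group, then C2, then the linking oxygen, then the carbon-carbon double bond, with C4 as the end of that double bond attached to the oxygen and C7 as the end that carries the hydroxyl group. C1 and C7 share no bond in the reactant, and neither do C2 and C4.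

Two bonds form in this step and one breaks. C2-C1 breaks, and the formyl group parts from C2. C1-C7 forms, and the same formyl group is then attached to C7. C2-C4 forms as well. C4-C7 drops to a single bond. At the saddle point the reacting atoms form a ring of four atoms.

New in the product, `[H]/N=[C:2]1/O[C:4]1(C)[CH:7](O)[CH:1]=O`, is a three-membered ring of C2, the oxygen and C4, with the nitrogen double-bonded to C2 outside the ring and the methyl group on C4. C7 now bears the hydroxyl group, one hydrogen and the formyl group.

On geometries from B3LYP-D3(BJ)/def2-SVP throughout: electronic energies in the gas phase, with barriers from the minimum at the reactant end of the path. 71.5 kcal/mol at M06-2X/def2-TZVP, 71.5 kcal/mol at ωB97M-V/def2-TZVP: this step's barrier moves by 0.0 kcal/mol between the two. The class's own record, 256 steps computed alike: a median move of +0.8 kcal/mol, eight of ten from -0.4 kcal/mol to +2.1 kcal/mol: this step lies inside that span. A next step of this class computed alike: its barrier at M06-2X/def2-TZVP plus the class's median, give or take 1.3 kcal/mol, is what to expect at ωB97M-V/def2-TZVP: it held in eight of ten or more of these steps. For this step the sum is 72.3 kcal/mol and the barrier at ωB97M-V/def2-TZVP 71.5 kcal/mol: 0.8 kcal/mol apart, within the allowance; with nothing added the two barriers lie 0.0 kcal/mol apart; this step is one of the 256 steps counted.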